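`O[CH:1]=[CH2:9].C[CH2:3][CH2:8]N`

I start with the ring. At the saddle point the reacting atoms form a ring of six: C1, C9, H3, C3, C8, H8, and back to C1. I trace it on the structures. One molecule is `O[CH:1]=[CH2:9]`, with a double bond between C1 and C9 and a hydroxyl group on C1. The other is `C[CH2:3][CH2:8]N`, where C3 carries H3 and its neighbour C8 carries H8 and the amino group.

Now the bookkeeping. Two hydrogens change hands. H8-C8 breaks and C1-H8 forms. H3-C3 breaks and C9-H3 forms. That makes two bonds broken and two bonds formed. C1-C9 drops to a single bond. C8-C3 rises to a double bond. The products are `C/C=C/N` and `CCO`. Good, every atom is placed.

Next, the energies. I need a convention to read them: barriers are counted from the separated molecules; unless something else is named they are given in electronic energy, in the gas phase, at B3LYP-D3(BJ)/def2-SVP. The saddle point and the minima on both sides were optimised at B3LYP-D3(BJ)/def2-SVP. The other two levels are single points on those geometries. What does a change of level do to the barrier of this step? By how much does the number differ, and in which direction?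

I take the shifts in turn. In the calculation, going from B3LYP-D3(BJ)/def2-SVP to M06-2X/def2-TZVP//B3LYP-D3(BJ)/def2-SVP, in electronic energy in the gas phase, raises the barrier, counted from the separated molecules, by 9.2 kcal/mol. For the third level, going from B3LYP-D3(BJ)/def2-SVP to ωB97M-V/def2-TZVP//B3LYP-D3(BJ)/def2-SVP, in electronic energy in the gas phase, raises the barrier, counted from the separated molecules, by 10.0 kcal/mol.

Now the barriers themselves, in the same order of levels. How high does the saddle point stand above the two separated molecules? Computed, with the saddle point and the minima on both sides kept as optimised at B3LYP-D3(BJ)/def2-SVP, the barrier in electronic energy above the separated molecules in the gas phase comes to 45.0 kcal/mol at B3LYP-D3(BJ)/def2-SVP, 54.3 kcal/mol at M06-2X/def2-TZVP and 55.1 kcal/mol at ωB97M-V/def2-TZVP.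

Then the other side of the step. Where do the products stand against the starting molecules? The geometry's own level has a -2.7 kcal/mol reaction energy in electronic energy between the separate, relaxed molecules of the two sides at B3LYP-D3(BJ)/def2-SVP in the gas phase. Next I read a -2.2 kcal/mol reaction energy in electronic energy between the separate, relaxed molecules of the two sides at M06-2X/def2-TZVP//B3LYP-D3(BJ)/def2-SVP in the gas phase. The third value is a -1.8 kcal/mol reaction energy in electronic energy between the separate, relaxed molecules of the two sides at ωB97M-V/def2-TZVP//B3LYP-D3(BJ)/def2-SVP in the gas phase.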